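`C=[C:9]=[C:7](N)[C:5](N)(N)[CH3:8]`

Let us take this case one drawing at a time, and you keep a pencil ready. What changes in the opening step? In step 1 C8-C9 forms and C8-C5 breaks. Look at the reactant, `C=C=C(N)C(C)(N)N`, or with its labels `C=[C:9]=[C:7](N)[C:5](N)([NH2:1])[CH3:8]`. C5 is a saturated carbon with four neighbours: two amino groups, the methyl carbon C8 and the carbon C7. C7 bears an amino group of its own and is double-bonded to C9. C9 is double-bonded in turn to a terminal methylene group, and you have two double bonds meeting at one carbon.

Now set the product beside it: `C=C(C)C(N)=C(N)N`, with labels `C=[C:9]([C:7](N)=[C:5](N)[NH2:1])[CH3:8]`. What has the step left behind? The methyl carbon C8 is bonded to C9 and not to C5. C5 keeps its two amino groups and has three neighbours. Between the two drawings C7-C5 rises to a double bond and C7-C9 drops to a single bond, while the double bond from C9 to the methylene group stays as drawn. What you read is a branched diene, and one terminus of it carries two amino groups. Which atoms take part at the saddle point? C8, C5, C7 and C9, and they form a ring of four atoms.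

How high does that saddle point lie? You need the conventions before any number.

A barrier counts from the side before its step, each molecule optimised on its own; all energies are electronic energies, without zero-point or thermal corrections, at B3LYP-D3/TZVP in the gas phase. Bond orders and charges are ours, at B3LYP-D3(BJ)/def2-SVP on the RGD1 data set's geometries; the energies, at B3LYP-D3/TZVP, are the set's own; it tied each saddle point to its reaction by a trained classifier and reports no path followed from any of them at a DFT level. The data set lists step 1 in the opposite direction: there the side told here as the reactant is listed as the product, and the barrier told here is counted from the data set's own energies of the saddle point and of that side.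

With that said, the calculation finds a barrier of 71.0 kcal/mol for step 1. The step as a whole comes with a reaction energy of -18.2 kcal/mol for step 1. For the way back you read a reverse barrier of 89.2 kcal/mol for step 1.

How do the two bonds to the methyl carbon look in that one picture? The optimised geometry has C8-C5 at 2.32 Å and C8-C9 at 2.17 Å at the saddle point of step 1. A word on terms: charges are IAO charges and bond orders are Wiberg bond orders in the IAO basis, at B3LYP-D3(BJ)/def2-SVP on the data set's geometries. By that count you find C8-C5 with a bond order of 0.32 at the saddle point of step 1 and C8-C9 with a bond order of 0.43. And the backbone of the ring? There stand C7-C9 with a bond order of 1.59 and C7-C5 with a bond order of 1.08.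

One remark on the labels comes now.

An atom keeps its label through the whole chain. Among like atoms of a molecule, which one carries a label on is our convention, no finding.

Now the second step. In step 2 C8-H1 forms and N1-H1 and C8-C9 break. Its reactant is the diene you have just drawn, `C=[C:9]([C:7](N)=[C:5](N)[NH2:1])[CH3:8]`. Find N1: it is the nitrogen of one of the two amino groups on C5, and H1 is one of its hydrogens. Count around from the methyl carbon: C8, C9, C7, C5, N1, H1. Those are the reacting atoms, and at the saddle point they form a ring of six atoms.

What does the product side hold? Two molecules. One is `C`, which is methane, labelled `[CH4:8]`. Its companion is `[H]/N=C(\N)C(N)=C=C`, labelled `[H]/[N:1]=[C:5](\N)[C:7](N)=[C:9]=C`. In methane the carbon C8 carries the former H1 beside its three methyl hydrogens. In the nitrogen-bearing product N1 has one hydrogen left. Between the two sides of this step C5-N1 rises to a double bond, C7-C5 drops to a single bond and C7-C9 rises to a double bond. Read the drawing around C9: it is double-bonded on both sides, to C7 and to the methylene group. C5 holds the imine nitrogen N1, one amino group and C7.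

What does this step cost? The computed answer is a barrier of 71.3 kcal/mol for step 2. For the step as a whole you have a reaction energy of 20.7 kcal/mol for step 2. The way back meets a reverse barrier of 50.6 kcal/mol for step 2.

How do the changing bonds look in the picture at the top? The geometry has C8-H1 at 1.51 Å and N1-H1 at 1.21 Å and C8-C9 at 2.39 Å at the saddle point of step 2. In bond orders the three bonds that form or break come as C8-H1 with a bond order of 0.34, N1-H1 with a bond order of 0.55 and C8-C9 with a bond order of 0.31. The three bonds of the backbone show C5-N1 with a bond order of 1.41, C7-C5 with a bond order of 1.19 and C7-C9 with a bond order of 1.50.

From the first structure to the last, by the labels: C8-H1 is there at the end and was not at the start; C8-C5 and N1-H1 were there at the start and are not at the end; C8-C9 forms and breaks again on the way.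

The last side is reached, and you can now look at the energies of the whole chain of steps.

We have joined these steps, which the data set holds as separate entries: one entry's product is the next entry's reactant, and its energies in the two entries agree within 0.05 kcal/mol. The numbers do not say that a molecule would take this road.

On the two barriers: step 2's barrier, 71.3 kcal/mol, is the largest, but step 1's, 71.0 kcal/mol, lies within 3.0 kcal/mol of it: no step of this chain is called the slowest. The saddle point of step 2 lies 53.1 kcal/mol above the starting molecule: the product of step 1 lies 18.2 kcal/mol below the starting molecule, and step 2's barrier of 71.3 kcal/mol comes on top of that. Where is the largest rise? The largest rise of this chain, 71.3 kcal/mol, runs from the product of step 1 to the saddle point of step 2. As for the top: no point of this chain lies higher than the saddle point of step 1, 71.0 kcal/mol above the starting molecule. And the close: this chain ends 2.5 kcal/mol above the starting molecule.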